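On seeing `C[C:2](C)=[CH2:3].C=C(C)[CH2:6][NH2:9]>>[H]/[N:9]=[CH:6]/C(=C)C.C[CH:2](C)[CH3:3]`, the forecaster thought of a double hydrogen transfer through a cyclic arrangement of six atoms. The forecaster pictured H6 leaving C6 and H9 leaving N9 for the two ends of the C2-C3 double bond, with both hydrogens in flight at once. The forecaster reasoned that H6 would travel as a hydride-like fragment and H9 as a proton-like one. The forecaster argued that H6 would land on the more substituted carbon C2, which should bear developing negative character poorly, but it misplaced that charge: a hydride adding to C2 builds negative character on C3. On that mistaken premise, the regiochemistry was expected to push the barrier up. The forecaster reasoned from concerted bimolecular transfers between neutral closed-shell partners to reach its figure for the barrier. The step was expected to be mildly exothermic, and that should put the transition state near the middle of the path. The forecaster expected the transfer of H6 from C6 to C2 to stand slightly further on than that of H9 from N9 to C3, because it judged the H6-C6 bond the weaker and more polarizable one. It expected the lengths of C2-H6 and C3-H9 at the transition state to show this.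

Two names serve from here: partner A is `C=C(C)[CH2:6][NH2:9]`, which bears H6, C6, H9 and N9, and partner B is `[CH2:3]=[C:2](C)C`, which bears C2 and C3. In partner A the nitrogen N9 is bonded to C6, and C6 is joined to an alkene carbon that carries a methyl group. In partner B, C2 carries two methyl groups and C3 is the methylene end. Two bonds to hydrogen form, C2-H6 and C3-H9, and two break, H6-C6 and H9-N9. The C6-N9 bond rises to a double bond and C2-C3 drops to a single bond. The products are `[H]/[N:9]=[CH:6]/C(=C)C`, with the carbon-nitrogen double bond beside the remaining alkene, and `C[CH:2](C)[CH3:3]`. Read off the drawing, the ring at the transition state runs through C2, C3, H9, N9, C6 and H6.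

The level is ωB97M-V/def2-TZVP//B3LYP-D3(BJ)/def2-SVP in the gas phase and the energies are given in electronic energy, unless something else is named; a barrier is counted from the separated molecules. For the whole step the calculation gives a reaction energy of -8.5 kcal/mol in electronic energy between the separate, relaxed molecules of the two sides at ωB97M-V/def2-TZVP//B3LYP-D3(BJ)/def2-SVP in the gas phase. The energy of the saddle point can be split into the cost of deforming each partner and the attraction between the deformed pair: the 45.8 kcal/mol of electronic energy to distort partner A, the 19.4 kcal/mol of electronic energy to distort partner B and the electronic interaction energy of -33.1 kcal/mol between them add up to the barrier of 32.1 kcal/mol in electronic energy above the separated molecules at B3LYP-D3(BJ)/def2-SVP in the gas phase. On the orbital side, the gap from the HOMO of partner A to the LUMO of partner B at B3LYP-D3(BJ)/def2-SVP, 6.9 eV, is smaller than the gap from the HOMO of partner B to the LUMO of partner A at B3LYP-D3(BJ)/def2-SVP, 7.3 eV. The barrier itself comes out as a barrier in electronic energy above the separated molecules at ωB97M-V/def2-TZVP//B3LYP-D3(BJ)/def2-SVP in the gas phase that comes to 42.9 kcal/mol. The blind forecast of 44.0 kcal/mol for the barrier in electronic energy above the separated molecules at ωB97M-V/def2-TZVP//B3LYP-D3(BJ)/def2-SVP in the gas phase lies 1.1 kcal/mol over the calculated value and counts as a hit.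

The geometry of the ring comes next. The new bond to C2 has C2-H6 at 1.11 Å at the product end of the path and C2-H6 at 1.29 Å at the transition state. The forecast of 1.42 Å for C2-H6 is 0.13 Å longer than the calculated value. For the new bond to C3 the optimised structures give C3-H9 at 1.10 Å at the product end of the path and C3-H9 at 1.55 Å at the transition state. The forecast of 1.52 Å for C3-H9 is 0.03 Å shorter than the calculated value and counts as a hit. On the departing side stand H6-C6 at 1.11 Å at the reactant end of the path and H9-N9 at 1.02 Å. The saddle point has, for the same two bonds, H6-C6 at 1.48 Å at the transition state and H9-N9 at 1.16 Å.

Bond orders are Wiberg bond orders in the IAO basis, at B3LYP-D3(BJ)/def2-SVP. On that scale the two arriving hydrogens show a bond order of 0.54 for C2-H6 at the transition state and a bond order of 0.30 for C3-H9. The two departing hydrogens show a bond order of 0.37 for H6-C6 and a bond order of 0.62 for H9-N9. The heavy-atom bonds of the ring carry a bond order of 1.31 for C6-N9 and a bond order of 1.30 for C2-C3. C2-H6 stands at 58% of its change in bond order, and C3-H9 stands at 31% of its change in bond order. H6-C6 stands at 61% of its change in bond order, while H9-N9 stands at 32% of its change in bond order. The four forming and breaking bonds have made 45% of their change in bond order on average. On where the saddle point lies, the blind forecast that the transition state would be central holds: the transition state is central.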